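`CC(=O)[N-:3]/[N+:2](C)=[N:5]/C.FC[C:9]#[CH:4]>>CC(=O)[N:3]1[N:2](C)[N:5](C)[CH:4]=[C:9]1CF`

`C/[N:5]=[N+:2](\C)[N-:3]C(=O)C(F)(F)F.FC[C:9]#[CH:4]>>C[N:5]1[N:2](C)[N:3](C(=O)C(F)(F)F)[C:9](CF)=[CH:4]1`

The pair shown is made of two reactions of a single class: from left to right as drawn, a 1,3-dipolar cycloaddition of an azimine to an alkyne each time.

The single change between the two structures stands on N3: the acetyl member carries an acetyl group there, the trifluoroacetyl member a trifluoroacetyl group, whose terminal carbon bears three fluorine atoms in place of three hydrogen atoms. On the left-hand side of each reaction stand two molecules. One is an open chain of three nitrogen atoms, N5, N2 and N3: N5 bears a methyl group and is joined by a double bond to N2, which bears another methyl group and a formal positive charge, while N3 bears the formal negative charge. The other is an alkyne with a triple bond between C4, the terminal carbon with its hydrogen, and C9, which bears the fluoromethyl group. On the right-hand side of each stands one molecule, a neutral five-membered ring of N3, N2, N5, C4 and C9. The ring closes through two new bonds, N5-C4 and N3-C9. N5-N2 drops to a single bond, C4-C9 drops to a double bond, and the charges on N2 and N3 are gone. No atom leaves either reaction, and no link between two atoms is lost. The changed group stands on N3, an atom whose bonds change, on both sides: on the left on the negatively charged end of the chain, on the right on the ring nitrogen bonded to C9. Its fluorine atoms in the trifluoroacetyl member stand further off, on the carbon next to the carbonyl carbon.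

A reaction energy is, for both members, the difference between the separate, relaxed molecules of the two sides, left-hand side subtracted from right-hand side; at neither level is a structure relaxed again: reactants and products stand as optimised at B3LYP-D3(BJ)/def2-SVP; lower means more negative or less positive, and a lower member is named only where the two differ by more than 1.0 kcal/mol; the reaction energies compared are electronic ones, for the gas phase. The acetyl member has a reaction energy of -69.9 kcal/mol at B3LYP-D3(BJ)/def2-SVP, the trifluoroacetyl member one of -67.4 kcal/mol; the two differ by 2.5 kcal/mol, with the acetyl member the lower. The reaction energies at ωB97M-V/def2-TZVP are -67.3 kcal/mol (the acetyl member) and -63.7 kcal/mol (the trifluoroacetyl member): a difference of 3.6 kcal/mol, and the acetyl member lies lower. The difference, the trifluoroacetyl member's reaction energy less the acetyl member's, is what a formal exchange would cost or give: the trifluoroacetyl member's reaction forwards together with the acetyl member's backwards. On going from B3LYP-D3(BJ)/def2-SVP to ωB97M-V/def2-TZVP the reaction energy of the acetyl member shifts by +2.6 kcal/mol, the one of the trifluoroacetyl member by +3.7 kcal/mol; the difference between the two changes by 1.1 kcal/mol, from +2.5 kcal/mol to +3.6 kcal/mol. In this class, where 570 pairs of 377 reactions are counted, a pair's difference changes by a median of 1.1 kcal/mol, against 1.6 kcal/mol for a reaction energy alone, both as sizes; in eight pairs out of ten the change is 2.0 kcal/mol or less; for the 447 pairs that can be ranked at B3LYP-D3(BJ)/def2-SVP, the ranking at ωB97M-V/def2-TZVP is the same in 417, reversed in 1 and too close to call in 29; that count includes this pair. On a further pair from this class, the difference at ωB97M-V/def2-TZVP can be put equal to the one at B3LYP-D3(BJ)/def2-SVP, a rule that is off by 2.0 kcal/mol or less eight times out of ten; the lower member stays the lower in 417 of 447 pairs that can be ranked; one reaction energy alone shifts by 1.6 kcal/mol in the median, more than the 1.1 kcal/mol of a difference but short of double; what is measured is the change of level, not the error of either level. For this pair the rule is off by 1.1 kcal/mol, a miss within the 2.0 kcal/mol that covers eight pairs in ten; and the acetyl member keeps the lower reaction energy from B3LYP-D3(BJ)/def2-SVP to ωB97M-V/def2-TZVP.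

How often such an estimate holds was counted on some computed cases of the class; for further cases it may hold less often.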